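`CC(=O)OC[Se:3]C.CC(C)[C:1](=[O:6])[O:9][OH:8]`

Study note, to reread later. Two bonds form here, Se3-O8 and H8-O6, and two break, O8-H8 and O8-O9. The reaction as drawn: `CC(=O)OC[Se:3]C.CC(C)[C:1](=[O:6])[O:9][OH:8]>>CC(=O)OC[Se@:3](C)=[O:8].CC(C)[C:1]([OH:6])=[O:9]`. The step drawn here, read from left to right, is an oxidation of a selenide to the selenoxide by a peracid.

Reading the partners: in the selenide `C[Se:3]COC(C)=O`, Se3 carries a methyl group and a methylene group, and that methylene is tied to the oxygen of an acetate ester. In the peracid `CC(C)[C:1](=[O:6])[O:9][OH:8]`, the chain runs from C1 through O9 and O8 to H8, with O6 as the carbonyl oxygen on C1. So O8 is the oxygen that moves over to Se3, and it leaves O9 on C1. H8 moves from O8 to O6, which sits on the same carbon, C1. On the acid side, C1-O6 drops to a single bond and O9-C1 rises to a double bond. The products as plain structures are the selenoxide `CC(=O)OC[Se@](C)=O` and the acid `CC(C)C(=O)O`.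

Conventions for what comes next: the level is B3LYP-D3(BJ)/def2-SVP in the gas phase, the energies are given in electronic energy and a barrier is counted from the complex of the two partners, unless something else is named. For the bonds, charges are IAO charges and bond orders are Wiberg bond orders in the IAO basis.

Where on the stretch of the path does the transition state lie? The transition state comes at 30% of the stretch of the path in which the bonds change. At that spot the bonds to read are Se3-O8 and O8-O9, and then the pair around H8. At 30% of the stretch of the path in which the bonds change, the electronic energy at B3LYP-D3(BJ)/def2-SVP in the gas phase is 9.3 kcal/mol above the complex of the two partners, with Se3-O8 at 2.32 Å (bond order 0.39), H8-O6 at 1.78 Å (0.10), O8-H8 at 0.99 Å (0.76), O8-O9 at 1.77 Å (0.56). Crossing this saddle point means a 9.3 kcal/mol barrier in electronic energy above the complex of the two partners at B3LYP-D3(BJ)/def2-SVP in the gas phase. Beside it stands an 18.4 kcal/mol barrier in electronic energy above the complex of the two partners at ωB97M-V/def2-TZVP//B3LYP-D3(BJ)/def2-SVP in the gas phase. The path has a single stage.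

How far have the four forming and breaking bonds come at that saddle point? The four forming and breaking bonds have made 21% of their change in bond order at the transition state, on average: by that measure (under 40% early, over 60% late) it is early; where it lies on the way, in per cent of the stretch, is another measure. Which of the new bonds has come further there, Se3-O8 or H8-O6? Se3-O8 is further along than H8-O6 at the transition state. And among the two breaking bonds, O8-H8 or O8-O9? At the transition state, O8-H8 is less advanced than O8-O9.

Do the bonds change together or one after the other? Along the path Se3-O8 changes before H8-O6, and along the path O8-H8 lags behind O8-O9. What about the pair around H8, H8-O6 and O8-H8? Along the path H8-O6 and O8-H8 change together.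

Now to the atoms H8, O8 and O6, plus Se3 and O9 on either side of O8. At 99% of the stretch of the path in which the bonds change, the electronic energy at B3LYP-D3(BJ)/def2-SVP in the gas phase is 13.1 kcal/mol below the complex of the two partners, with Se3-O8 at 1.75 Å (bond order 1.07), H8-O6 at 1.11 Å (0.59), O8-H8 at 1.44 Å (0.27), O8-O9 at 2.40 Å (0.03). The point at 99% of that stretch is not the path's end: its energy stands 27.6 kcal/mol above the minimum at the product end of the path. The calculation finds a reaction energy that comes to -40.7 kcal/mol in electronic energy between the minima at the two ends of the path at B3LYP-D3(BJ)/def2-SVP in the gas phase.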